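`O=[N+]([O-])c1cccc([CH:5]=[O+:8][BH3-:3])c1`

The reacting carbon C5 sits directly on a benzene ring, and that ring carries a nitro group meta to C5, as drawn in `O=[N+]([O-])c1cccc([CH:5]=[O+:8][BH3-:3])c1>>O=[N+]([O-])c1cccc([CH2:5][O:8][BH2:3])c1`. As drawn, from left to right, this step is a hydride shift from boron to carbon in the Lewis adduct of a borane and a carbonyl compound. The reactant is the adduct of borane with meta-nitrobenzaldehyde. In it, C5 carries one hydrogen besides the ring and is doubly bonded to O8, and O8 is singly bonded to B3. The drawing places a formal positive charge on O8 and a formal negative charge on B3. Three hydrogens stand on B3, and H3 is the one that takes part in the step. In the product, C5 is a methylene carbon between the ring and O8, O8 is bonded to B3, two hydrogens stand on B3, and neither O8 nor B3 bears a formal charge. The B3-H3 bond breaks, the H3-C5 bond forms, and C5-O8 drops to a single bond. As drawn, C5 has three neighbours in the reactant and four in the product, while B3 has four in the reactant and three in the product. No structure was relaxed in a solvent model: each such model acts on the gas-phase geometries as they are; a barrier is counted from the reactant at its lowest located minimum; the level is B3LYP-D3(BJ)/def2-SVP throughout, and the kind of energy is electronic. This step has a barrier of 15.3 kcal/mol in the gas phase and one of 17.0 kcal/mol in a conductor-like polarizable continuum model of toluene; that makes a shift of +1.7 kcal/mol. Taking the 257 counted steps of the class together, the median of the shifts is +1.5 kcal/mol, and +1.1 kcal/mol to +1.9 kcal/mol is the span of eight in ten; this step, itself counted, lies within that span. If a further step of this class is in question, add 1.5 kcal/mol to the value in the gas phase, and the result estimates that step's barrier in the conductor-like model of toluene, the margin being 0.4 kcal/mol, the farthest that the span runs from its median; the margin is on the shift alone, not on how true the continuum model is. For the step at hand, 15.3 kcal/mol plus 1.5 kcal/mol gives 16.8 kcal/mol; the barrier computed in the conductor-like model of toluene is 17.0 kcal/mol, a distance of 0.2 kcal/mol, inside the margin; had nothing been added, 1.7 kcal/mol would lie between the two.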